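`Clc1ccc([C:1]#[N+:4][S-:5])cc1.C1CC1[C:2]#[CH:7]`

Let us start with what sits where on the board. C1 carries the chlorophenyl ring, and N4 links C1 to S5, which bears the formal negative charge. On the other partner, C2 carries the cyclopropyl ring, and C7, at the end of the triple bond, carries a hydrogen. The reaction we are looking at is `Clc1ccc([C:1]#[N+:4][S-:5])cc1.C1CC1[C:2]#[CH:7]>>Clc1ccc(-[c:1]2[n:4][s:5][c:2](C3CC3)[cH:7]2)cc1`.

The step drawn here, read from left to right, is a 1,3-dipolar cycloaddition of a nitrile sulfide to an alkyne.

Two bonds form here, C1-C7 and S5-C2. The product holds a five-membered ring, with the chlorophenyl ring and the cyclopropyl ring as its substituents.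

How high should the climb be? The forecaster reasoned that nitrile sulfides were high-energy dipoles with a small frontier gap. It expected a fast addition to the alkyne for that reason. The chlorophenyl ring should stabilize the dipole slightly and raise the barrier a little. And how much energy should the step release? The forecaster argued that two pi bonds would be traded for two sigma bonds. It also reasoned that the weak dipole would be consumed and an aromatic ring would be created.

Before we write any energy on the board, we fix one convention: barriers are counted from the separated molecules; unless something else is named they are given in electronic energy, in the gas phase, at ωB97M-V/def2-TZVP//B3LYP-D3(BJ)/def2-SVP.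

Bare electronic energy comes first, and the calculation places the saddle point at an 11.5 kcal/mol barrier in electronic energy above the separated molecules at ωB97M-V/def2-TZVP//B3LYP-D3(BJ)/def2-SVP in the gas phase. The blind forecast of 13.0 kcal/mol for the barrier in electronic energy above the separated molecules at ωB97M-V/def2-TZVP//B3LYP-D3(BJ)/def2-SVP in the gas phase was 1.5 kcal/mol too high, which counts as a hit.

Now we walk through the other kinds of energy, one at a time. With the zero-point term we write an 11.8 kcal/mol barrier in electronic energy with zero-point energy above the separated molecules at ωB97M-V/def2-TZVP//B3LYP-D3(BJ)/def2-SVP in the gas phase. Enthalpy brings an 11.7 kcal/mol barrier in enthalpy above the separated molecules at ωB97M-V/def2-TZVP//B3LYP-D3(BJ)/def2-SVP in the gas phase. The next stop is free energy, where we have a 23.3 kcal/mol barrier in free energy (harmonic, 1 atm) above the separated molecules at ωB97M-V/def2-TZVP//B3LYP-D3(BJ)/def2-SVP in the gas phase.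

The treatment of low modes after Grimme gives each vibration an entropy between that of a harmonic oscillator and that of a free rotor, closer to the rotor the softer the vibration, while zero-point energy and enthalpy stay harmonic. That treatment gives a 24.4 kcal/mol barrier in free energy (low modes after Grimme, 1 atm) above the separated molecules at ωB97M-V/def2-TZVP//B3LYP-D3(BJ)/def2-SVP in the gas phase. Changing the standard state, we arrive at a 22.5 kcal/mol barrier in free energy (low modes after Grimme, 1 M) above the separated molecules at ωB97M-V/def2-TZVP//B3LYP-D3(BJ)/def2-SVP in the gas phase.

Where does the count begin? The two partners also form a complex, and we can start from that minimum instead. From there the calculation has an 18.7 kcal/mol barrier in electronic energy above the complex of the two partners at ωB97M-V/def2-TZVP//B3LYP-D3(BJ)/def2-SVP in the gas phase. For the free energy we reached a moment ago, the same starting point gives a 19.4 kcal/mol barrier in free energy (low modes after Grimme, 1 M) above the complex of the two partners at ωB97M-V/def2-TZVP//B3LYP-D3(BJ)/def2-SVP in the gas phase.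

Where does the step lead?

The step has a reaction energy of -87.2 kcal/mol in electronic energy between the separate, relaxed molecules of the two sides at ωB97M-V/def2-TZVP//B3LYP-D3(BJ)/def2-SVP in the gas phase.

The blind forecast of -74.0 kcal/mol for the reaction energy in electronic energy between the separate, relaxed molecules of the two sides at ωB97M-V/def2-TZVP//B3LYP-D3(BJ)/def2-SVP in the gas phase was 13.2 kcal/mol too high.

The path has a reaction energy of -79.9 kcal/mol in electronic energy between the minima at the two ends of the path at ωB97M-V/def2-TZVP//B3LYP-D3(BJ)/def2-SVP in the gas phase.

The geometry level has a reaction energy of -72.0 kcal/mol in electronic energy between the minima at the two ends of the path at B3LYP-D3(BJ)/def2-SVP in the gas phase.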